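Which bonds change in `[CH3:8][OH:7].FC[CH:1]=[O:4]>>[CH2:8]=[O:7].FC[CH2:1][OH:4]`, and what barrier does the step have?

The step drawn here, read from left to right, is an uncatalysed transfer of two hydrogens from an alcohol to a carbonyl group.

Two bonds have to form, H8-C1 and H7-O4, and two have to break, H8-C8 and O7-H7. The alcohol is methanol, `[CH3:8][OH:7]`: C8 carries O7, and the two hydrogens it gives up are H8 from carbon and H7 from oxygen. The carbonyl partner is fluoroacetaldehyde, `[O:4]=[CH:1]CF`: C1 is the carbonyl carbon, double-bonded to O4, and it carries a fluoromethyl group and one hydrogen of its own. The C8-O7 bond rises to a double bond, and the C1-O4 bond drops to a single bond. The products are formaldehyde, `[CH2:8]=[O:7]`, and fluoroethanol, `[OH:4][CH2:1]CF`, in which C1 now bears the former H8 and O4 now bears the former H7.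

In this class two molecules meet at the saddle point; its barriers here are measured from the separated molecules, at B3LYP-D3(BJ)/def2-SVP, gas phase, on that level's own geometries and harmonic frequencies. The energy that vibrations keep at absolute zero, the zero-point energy, differs between starting point and saddle point: that difference is added to the electronic barrier. The electronic barrier of this step, 19.6 kcal/mol, becomes 17.8 kcal/mol with zero-point energy: the correction amounts to -1.8 kcal/mol. Four in five of 131 counted steps of the class show a correction from -2.9 kcal/mol to -2.0 kcal/mol, median -2.4 kcal/mol; this step's correction lies over that range. Taking 2.4 kcal/mol off the electronic barrier of each of these steps gave the one with zero-point energy to within 0.5 kcal/mol in at least four cases in five: the margin to keep. On this step the rule predicts 17.2 kcal/mol, the calculation finds 17.8 kcal/mol, 0.6 kcal/mol away, outside the margin. This step's electronic barrier is better taken from ωB97M-V/def2-TZVP, which on the same geometries gives 29.0 kcal/mol.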